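`C[C:3]#[N+:6][N-:9][C:5](C1CCC1)=[CH2:1]`

The bonds to make and break, by label: C3-C1 is the one bond that forms in `C[C:3]#[N+:6][N-:9][C:5](C1CCC1)=[CH2:1]>>C[C:3]1=[N:6][N:9]=[C:5](C2CCC2)[CH2:1]1`, and no pair of atoms comes apart, so what has to be given up is multiple-bond order at C3-N6 and C5-C1. The step drawn here, read from left to right, is a 1,5-electrocyclisation of an N-vinyl nitrile imine.

Reading the left side along the chain: a methyl group sits on C3, and C3 is triply bonded to N6, which carries the formal plus charge. N6 is singly bonded to N9, which carries the formal minus charge. N9 is singly bonded to C5. C5 bears the cyclobutyl group and is doubly bonded to C1, the methylene end of the chain. So the open molecule has a chain of five atoms, C3, N6, N9, C5 and C1, with C3 and C1 as its two ends. The cyclobutyl group is a bystander in the drawing: none of its bonds is among those that change.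

Closing C3-C1 joins the two ends of that chain. C3-N6 drops to a double bond, C5-C1 drops to a single bond, and N9-C5 rises to a double bond. N9-N6 is drawn as a single bond on both sides of the arrow, so the drawing gives it no change. The product is a neutral five-membered ring with both formal charges gone and two carbon-nitrogen double bonds. C1 now stands between C3 and C5 as the ring's one saturated atom, bearing two hydrogens, while C3 holds the methyl group and C5 the cyclobutyl group.

On geometries from B3LYP-D3(BJ)/def2-SVP throughout: electronic energies in the gas phase, with barriers from the reactant at its lowest located minimum. The barrier of this step: 18.9 kcal/mol at B3LYP/def2-SVP; 17.6 kcal/mol at B3LYP-D3(BJ)/def2-SVP; the move, -1.3 kcal/mol. Among the 99 steps of its class computed alike the median move is -1.5 kcal/mol; between -2.0 kcal/mol and -0.7 kcal/mol lie eight of ten: this step lies inside that span. The barrier at B3LYP/def2-SVP with the class's median added came within 0.8 kcal/mol of the barrier at B3LYP-D3(BJ)/def2-SVP in eight of ten or more of these steps: allow for as much on a next step of the class. For this step too the sum came within the allowance: 17.4 kcal/mol, 0.2 kcal/mol from its barrier at B3LYP-D3(BJ)/def2-SVP; with nothing added the two barriers lie 1.3 kcal/mol apart; this step is one of the 99 steps counted.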